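The reactant `C=C(C)/[C:3](N)=[CH:5]/[OH:6]` is an enol. C5 carries the hydroxyl oxygen O6 and the hydrogen H5, and it is joined to C3 by a double bond. C3 bears an amino group and an isopropenyl group, and has no hydrogen of its own.

What has to change to reach `[H]/[O+:6]=[C-:5]\[CH:3](N)C(=C)C`? The hydrogen H5 moves to the neighbouring carbon. C5-H5 breaks and C3-H5 forms. In the product C3 has four single bonds, so C3-C5 drops to a single bond. C5 is left with two neighbours, C3 and O6, and is drawn with a negative formal charge next to a positive one on O6, while C5-O6 rises to a double bond. The amino group, the isopropenyl group and the hydrogen on O6 stay where they are.

What does the saddle point look like? The reacting atoms C3, H5 and C5 form a ring of three atoms there, with the hydrogen held between the two carbons that it leaves and joins.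

Where do the geometries come from? The saddle point and the minima on both sides of it were optimised at B3LYP-D3(BJ)/def2-SVP in the gas phase, and each further level is a single point on those structures. For the energies, barriers are counted from the minimum at the reactant end of the path; unless something else is named they are given in electronic energy, in the gas phase, at B3LYP-D3(BJ)/def2-SVP.

How high is the climb for this hydrogen shift, and how does the number move from one level to the next? According to the calculation, the barrier in electronic energy above the minimum at the reactant end of the path in the gas phase, always with the saddle point and the minima on both sides as optimised at B3LYP-D3(BJ)/def2-SVP, comes to 72.9 kcal/mol at B3LYP-D3(BJ)/def2-SVP, 72.6 kcal/mol at B3LYP/def2-SVP and 67.6 kcal/mol at ωB97M-V/def2-TZVP.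

How does the product end of the path stand against the reactant end? For the geometry's own level the calculation gives a 50.9 kcal/mol reaction energy in electronic energy between the minima at the two ends of the path at B3LYP-D3(BJ)/def2-SVP in the gas phase. Leaving out the dispersion term gives a 50.9 kcal/mol reaction energy in electronic energy between the minima at the two ends of the path at B3LYP/def2-SVP//B3LYP-D3(BJ)/def2-SVP in the gas phase. The third level gives a 46.3 kcal/mol reaction energy in electronic energy between the minima at the two ends of the path at ωB97M-V/def2-TZVP//B3LYP-D3(BJ)/def2-SVP in the gas phase.

What does the dispersion term do to the barrier? In the calculation, at B3LYP-D3(BJ)/def2-SVP, in electronic energy, the D3(BJ) dispersion term moves the barrier, counted from the minimum at the reactant end of the path, by 0.3 kcal/mol, which counts as about the same.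

What does the change to the third level do to it? Here going from B3LYP-D3(BJ)/def2-SVP to ωB97M-V/def2-TZVP//B3LYP-D3(BJ)/def2-SVP, in electronic energy in the gas phase, lowers the barrier, counted from the minimum at the reactant end of the path, by 5.2 kcal/mol.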